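`O=[C:4]1[O:2][CH2:7][CH2:6]1`

Four atoms carry every change here: C4, O2, C7 and C6. In `O=[C:4]1[O:2][CH2:7][CH2:6]1` I see them joined in a loop, C4 to O2, O2 to C7, C7 to C6, C6 back to C4. C4 also bears the outer carbonyl oxygen, which stays where it is. C6 and C7 are methylene groups.

Now I read the products. `[O:2]=[CH2:7]` holds O2 and C7. `O=[C:4]=[CH2:6]` holds C4 and C6, with the outer oxygen still on C4. So the loop is split into two pairs. C6-C7 breaks. C4-O2 breaks. The other two bonds stay and take up what is freed: C4-C6 rises to a double bond, and C7-O2 rises to a double bond. That is the whole step, one molecule into two. At the saddle point the reacting atoms form a ring of four atoms.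

I need an energy scale before I go on. My convention is this: unless something else is named, an energy here is an electronic energy at B3LYP-D3(BJ)/def2-SVP in the gas phase, and a barrier is counted from the minimum at the reactant end of the path. This is also the level at which the saddle point and the minima on both sides were optimised. Every other level is a single point on those geometries.

How high is the climb? The calculation gives a barrier of 56.8 kcal/mol in electronic energy above the minimum at the reactant end of the path at B3LYP-D3(BJ)/def2-SVP in the gas phase. And where does the path end? The calculation gives a reaction energy of 29.3 kcal/mol in electronic energy between the minima at the two ends of the path at B3LYP-D3(BJ)/def2-SVP in the gas phase.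

How much do these numbers move when the level changes? I take the levels one by one.

I start by taking the D3(BJ) term away and keeping the rest. The calculation then gives a barrier of 57.4 kcal/mol in electronic energy above the minimum at the reactant end of the path at B3LYP/def2-SVP//B3LYP-D3(BJ)/def2-SVP in the gas phase. Against my starting level, in electronic energy in the gas phase, the change from B3LYP-D3(BJ)/def2-SVP to B3LYP/def2-SVP//B3LYP-D3(BJ)/def2-SVP moves the barrier, counted from the minimum at the reactant end of the path, by 0.6 kcal/mol, which counts as about the same. For the two ends I find a reaction energy of 28.7 kcal/mol in electronic energy between the minima at the two ends of the path at B3LYP/def2-SVP//B3LYP-D3(BJ)/def2-SVP in the gas phase.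

Next comes a different functional name with a different basis set. The calculation gives a barrier of 60.2 kcal/mol in electronic energy above the minimum at the reactant end of the path at M06-2X/def2-TZVP//B3LYP-D3(BJ)/def2-SVP in the gas phase. Set against the geometry's own level, in electronic energy in the gas phase, the change from B3LYP-D3(BJ)/def2-SVP to M06-2X/def2-TZVP//B3LYP-D3(BJ)/def2-SVP raises the barrier, counted from the minimum at the reactant end of the path, by 3.4 kcal/mol. The split into two molecules comes out with a reaction energy of 30.6 kcal/mol in electronic energy between the minima at the two ends of the path at M06-2X/def2-TZVP//B3LYP-D3(BJ)/def2-SVP in the gas phase.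

One level remains, and it shares that basis set. Here the calculation gives a barrier of 59.9 kcal/mol in electronic energy above the minimum at the reactant end of the path at ωB97M-V/def2-TZVP//B3LYP-D3(BJ)/def2-SVP in the gas phase. For the two ends it gives a reaction energy of 31.4 kcal/mol in electronic energy between the minima at the two ends of the path at ωB97M-V/def2-TZVP//B3LYP-D3(BJ)/def2-SVP in the gas phase. As for the shift, in electronic energy in the gas phase, the change from B3LYP-D3(BJ)/def2-SVP to ωB97M-V/def2-TZVP//B3LYP-D3(BJ)/def2-SVP raises the barrier, counted from the minimum at the reactant end of the path, by 3.2 kcal/mol.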